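The reactant `N[C:3](CN1C[CH2:1]1)=[O:7]` carries a primary amide: C3 bears an amino group, the doubly bonded oxygen O7 and a methylene group. That methylene group is attached to the nitrogen of an aziridine ring. C1 is one of the two ring carbons and holds the hydrogen H1.

What has to happen to reach the product `N[C@@:3]1([OH:7])CN2C[C@H:1]21`? C3-C1 forms, and a four-membered ring closes onto the three-membered one. O7-H1 forms and C1-H1 breaks, so the hydrogen goes from carbon to oxygen. C3-O7 drops to a single bond. The reacting atoms C1, H1, O7 and C3 make up a ring of four atoms at the transition state.

What would one expect from the drawings alone? The forecaster reasoned that the bond from C1 to its hydrogen has nothing nearby to help it break. It thought that the amino group on C3 would make the carbonyl carbon a reluctant partner for a new bond to carbon. The product was expected to stand high above the reactant, since it would give up the amide conjugation and take on a second small ring. On that reasoning the forecaster expected a very costly climb. The forecaster inferred that the transition state would look like the product and sit late on the path. It reasoned that the hydrogen would have to reach oxygen before the two carbons could come close enough to bond. The forecaster concluded that this delay would split the path into two recognisable stages over one saddle.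

Two conventions are needed for the walk along the path. For the energies, unless something else is named, an energy here is an electronic energy at B3LYP-D3(BJ)/def2-SVP in the gas phase, and a barrier is counted from the minimum at the reactant end of the path. For the bonds, by bond order is meant the Wiberg bond order in the IAO basis.

Where does the hydrogen stand near the top of the climb, and where are the two carbons? The calculation gives this answer: at 25% of the stretch of the path in which the bonds change the electronic energy at B3LYP-D3(BJ)/def2-SVP in the gas phase is 79.7 kcal/mol above the minimum at the reactant end of the path, with C3-C1 at 2.39 Å (bond order 0.11), O7-H1 at 1.09 Å (0.51), C1-H1 at 1.74 Å (0.30).

How high is the top itself? The calculation gives an 80.9 kcal/mol barrier in electronic energy above the minimum at the reactant end of the path at B3LYP-D3(BJ)/def2-SVP in the gas phase. On the same geometry it gives a 79.7 kcal/mol barrier in electronic energy above the minimum at the reactant end of the path at ωB97M-V/def2-TZVP//B3LYP-D3(BJ)/def2-SVP in the gas phase. On the height, the blind forecast of 68.0 kcal/mol for the barrier in electronic energy above the minimum at the reactant end of the path at B3LYP-D3(BJ)/def2-SVP in the gas phase came out 12.9 kcal/mol too low.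

Where on the path is that top? According to the calculation, the transition state lies at 30% of the stretch of the path in which the bonds change. On its position, the blind forecast that the transition state would be late does not hold: judged by how far the bond changes have come, the transition state is central.

Beyond the saddle the thing to watch is the distance between the two carbons that are to close the ring. In the calculation, at 76% of the stretch of the path in which the bonds change the electronic energy at B3LYP-D3(BJ)/def2-SVP in the gas phase is 64.7 kcal/mol above the minimum at the reactant end of the path, with C3-C1 at 2.02 Å (bond order 0.68), O7-H1 at 0.97 Å (0.84), C1-H1 at 2.29 Å (0.01).

Do the bonds change one after the other? For the two bonds to hydrogen the calculation finds that along the path C1-H1 and O7-H1 change together. On the sequence of hydrogen and carbon, the blind forecast that C1-H1 would change before C3-C1 along the path holds: along the path C1-H1 changes before C3-C1.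

Does that sequence divide the path into parts? On its shape, the forecast that the path would run in two stages does not hold: the path has a single stage.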